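In `C[N-:3][N+:7]#[C:6]C(F)(F)F.CCC(=O)/[CH:2]=[CH:8]\C>>CCC(=O)[C@H:2]1[C:6](C(F)(F)F)=[N:7][N:3](C)[C@H:8]1C`, C6 carries a trifluoromethyl group and N3 a methyl group, with N7 between them. On the other partner C2 bears the propanoyl group and C8 a methyl group, and these two groups stand cis across C2-C8. As drawn, from left to right, this step is a 1,3-dipolar cycloaddition of a nitrile imine to an alkene. C6-C2 and N3-C8 form, C2-C8 drops to a single bond, C6-N7 drops from a triple to a double bond, and the product holds a ring of five atoms. The transition state is s-cis: the oxygen of the carbonyl group on C2 lies on the same side of its bond to C2 as the double bond C2-C8.

The forecaster reasoned that the trifluoromethyl group would draw electron density out of the dipole and make C6 electrophilic. The forecaster argued that a dipole of this class should be intrinsically reactive. The forecaster thought that groups on both ends of the alkene should offer the forming bonds some resistance. The forecaster concluded that the barrier should sit somewhat above that of a terminal acrylate. For the overall change the forecaster reasoned that a charge-separated dipole and a pi bond would be traded for two new single bonds and a stable ring. It expected the loss of enone conjugation and the cis groups on the ring to cost something against that gain. The forecaster concluded that the reaction should still release energy.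

Energies from here on use the setting, unless another is named: electronic energy, ωB97M-V/def2-TZVP//B3LYP-D3(BJ)/def2-SVP, the gas phase, with a barrier measured from the separated molecules. The calculation finds a barrier that comes to 4.9 kcal/mol in electronic energy above the separated molecules at ωB97M-V/def2-TZVP//B3LYP-D3(BJ)/def2-SVP in the gas phase. The blind forecast of 12.5 kcal/mol for the barrier in electronic energy above the separated molecules at ωB97M-V/def2-TZVP//B3LYP-D3(BJ)/def2-SVP in the gas phase proved 7.6 kcal/mol too high.

The next kind of energy gives a barrier that comes to 6.0 kcal/mol in electronic energy with zero-point energy above the separated molecules at ωB97M-V/def2-TZVP//B3LYP-D3(BJ)/def2-SVP in the gas phase. The enthalpy of activation is the enthalpy difference between the transition state and the starting point, with zero-point and thermal energy included alongside the electronic energy. This quantity appears as a barrier that comes to 5.5 kcal/mol in enthalpy above the separated molecules at ωB97M-V/def2-TZVP//B3LYP-D3(BJ)/def2-SVP in the gas phase. The free energy brings a barrier that comes to 20.8 kcal/mol in free energy (harmonic, 1 atm) above the separated molecules at ωB97M-V/def2-TZVP//B3LYP-D3(BJ)/def2-SVP in the gas phase. The treatment of low modes leads to a barrier that comes to 20.7 kcal/mol in free energy (low modes after Grimme, 1 atm) above the separated molecules at ωB97M-V/def2-TZVP//B3LYP-D3(BJ)/def2-SVP in the gas phase. A change of standard state gives a barrier that comes to 18.9 kcal/mol in free energy (harmonic, 1 M) above the separated molecules at ωB97M-V/def2-TZVP//B3LYP-D3(BJ)/def2-SVP in the gas phase. With both changes the step has a barrier that comes to 18.8 kcal/mol in free energy (low modes after Grimme, 1 M) above the separated molecules at ωB97M-V/def2-TZVP//B3LYP-D3(BJ)/def2-SVP in the gas phase.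

From where is the barrier counted? Counted from the complex of the two partners the barrier in electronic energy at B3LYP-D3(BJ)/def2-SVP in the gas phase is 7.2 kcal/mol higher than counted from the separated molecules. One caution: in a basis of this size each partner borrows the other's basis functions once the two are close, which lowers the complex and the transition state by a few kcal/mol against the separated molecules (basis-set superposition). The minimum at the reactant end of the path is a starting point of its own. From that minimum the step has a barrier that comes to 9.0 kcal/mol in electronic energy above the complex of the two partners at ωB97M-V/def2-TZVP//B3LYP-D3(BJ)/def2-SVP in the gas phase. Its free-energy counterpart is a barrier that comes to 13.8 kcal/mol in free energy (harmonic, 1 atm) above the complex of the two partners at ωB97M-V/def2-TZVP//B3LYP-D3(BJ)/def2-SVP in the gas phase.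

The step leads to a stable end point. The path shows a reaction energy that comes to -60.1 kcal/mol in electronic energy between the minima at the two ends of the path at B3LYP-D3(BJ)/def2-SVP in the gas phase. The step has a reaction energy that comes to -67.5 kcal/mol in electronic energy between the minima at the two ends of the path at ωB97M-V/def2-TZVP//B3LYP-D3(BJ)/def2-SVP in the gas phase. The calculation also holds a reaction energy that comes to -74.0 kcal/mol in electronic energy between the separate, relaxed molecules of the two sides at ωB97M-V/def2-TZVP//B3LYP-D3(BJ)/def2-SVP in the gas phase. The blind forecast of -48.0 kcal/mol for the reaction energy in electronic energy between the separate, relaxed molecules of the two sides at ωB97M-V/def2-TZVP//B3LYP-D3(BJ)/def2-SVP in the gas phase proved 26.0 kcal/mol too high.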